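`CN(C)[C:3](=[CH2:8])[O:2][CH2:9]/[CH:5]=[CH:7]/C(N)=O`

Two bonds carry this rearrangement: C8-C7 forms and O2-C9 breaks. In the reactant `CN(C)[C:3](=[CH2:8])[O:2][CH2:9]/[CH:5]=[CH:7]/C(N)=O` the methylene carbon C8 is doubly bonded to C3, which also bears the dimethylamino group and the oxygen O2. O2 is linked through the methylene carbon C9 to C5, and C5 is doubly bonded to C7, the carbon that holds the primary amide group. The drawn structures show what goes with the two main events. C3-O2 rises to a double bond, C9-C5 rises to a double bond, C8-C3 drops to a single bond and C5-C7 drops to a single bond. The product is `CN(C)[C:3]([CH2:8][C@H:7](C(N)=O)[CH:5]=[CH2:9])=[O:2]`, in which C7 has become a stereocentre next to a vinyl group. At the transition state the reacting atoms form a ring of six atoms, with a boat shape, and the carbonyl group of the primary amide is s-cis to the reacting C5-C7 double bond.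

How high is the barrier of this single saddle point, and how does the answer depend on the quantity that is quoted? A convention comes before any number: unless something else is named, an energy here is an electronic energy at ωB97M-V/def2-TZVP on geometries from B3LYP-D3(BJ)/def2-SVP in the gas phase, and a barrier is counted from the reactant at its lowest located minimum. Under this convention the calculation gives a barrier in electronic energy above the reactant at its lowest located minimum at ωB97M-V/def2-TZVP//B3LYP-D3(BJ)/def2-SVP in the gas phase that comes to 26.4 kcal/mol.

The kind of energy is varied next. Zero-point energy is the vibrational energy that a molecule keeps even in its lowest quantum state, and it differs between a minimum and a saddle point. With this term included, the computed value is a barrier in electronic energy with zero-point energy above the reactant at its lowest located minimum at ωB97M-V/def2-TZVP//B3LYP-D3(BJ)/def2-SVP in the gas phase that comes to 25.3 kcal/mol. Thermal terms then lead to a barrier in enthalpy above the reactant at its lowest located minimum at ωB97M-V/def2-TZVP//B3LYP-D3(BJ)/def2-SVP in the gas phase that comes to 25.0 kcal/mol. What does the entropy term do to the number? The harmonic treatment yields a barrier in free energy (harmonic, 1 atm) above the reactant at its lowest located minimum at ωB97M-V/def2-TZVP//B3LYP-D3(BJ)/def2-SVP in the gas phase that comes to 26.6 kcal/mol. When the low vibrational modes are handled by the alternative scheme, the result is a barrier in free energy (low modes after Grimme, 1 atm) above the reactant at its lowest located minimum at ωB97M-V/def2-TZVP//B3LYP-D3(BJ)/def2-SVP in the gas phase that comes to 26.1 kcal/mol. The step has one molecule on each side, and the change of standard state leaves a barrier in free energy (harmonic, 1 M) above the reactant at its lowest located minimum at ωB97M-V/def2-TZVP//B3LYP-D3(BJ)/def2-SVP in the gas phase that comes to 26.6 kcal/mol.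

The level of theory is the remaining variable, with all geometries kept fixed. Side by side, on the geometries optimised at B3LYP-D3(BJ)/def2-SVP, the saddle point's and those of the minima on both sides, the barrier in electronic energy above the reactant at its lowest located minimum in the gas phase comes to 19.2 kcal/mol at B3LYP-D3(BJ)/def2-SVP, 19.2 kcal/mol at B3LYP-D3(BJ)/def2-TZVP, 25.5 kcal/mol at ωB97X-D/6-311+G(d,p), 26.2 kcal/mol at ωB97X-D/def2-SVP and 26.4 kcal/mol at ωB97M-V/def2-TZVP. Each of these can be set against the level of the geometry itself. With the basis set alone exchanged, in electronic energy in the gas phase, the change from B3LYP-D3(BJ)/def2-SVP to B3LYP-D3(BJ)/def2-TZVP//B3LYP-D3(BJ)/def2-SVP moves the barrier, counted from the reactant at its lowest located minimum, by 0.1 kcal/mol, which counts as about the same. With the functional exchanged, in electronic energy in the gas phase, the change from B3LYP-D3(BJ)/def2-SVP to ωB97X-D/def2-SVP//B3LYP-D3(BJ)/def2-SVP raises the barrier, counted from the reactant at its lowest located minimum, by 7.0 kcal/mol. For the remaining combination, in electronic energy in the gas phase, the change from B3LYP-D3(BJ)/def2-SVP to ωB97X-D/6-311+G(d,p)//B3LYP-D3(BJ)/def2-SVP raises the barrier, counted from the reactant at its lowest located minimum, by 6.2 kcal/mol.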